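Which end of `[N-:2]=[N+:5]=[O:8]` goes to which carbon of `COC[C:9]1=[CH:6]CCCC1`? Let us read the two drawings slowly before we ask anything of the calculation. The small molecule is an open chain of three atoms: N2 at one end with a formal negative charge, N5 in the middle with a formal positive charge, O8 at the other end. The partner is a six-membered ring with one double bond, between C6 and C9. C9 carries the methoxymethyl group and no hydrogen; C6 carries one hydrogen. Both ends of the chain have to reach the ring, and a five-membered ring closes onto the six-membered one. The chain has two different ends, the double bond has two different carbons, and there are exactly two ways to pair them.

One pairing runs like this: `[N-:2]=[N+:5]=[O:8].COC[C:9]1=[CH:6]CCCC1>>COC[C@@:9]12CCCC[C@@H:6]1[O:8][N:5]=[N:2]2`. O8-C6 forms and N2-C9 forms, the methoxymethyl-bearing carbon stands at nitrogen, and the product is `COC[C@@:9]12CCCC[C@@H:6]1[O:8][N:5]=[N:2]2`. The other pairing crosses the ends: O8-C9 forms and N2-C6 forms, the methoxymethyl-bearing carbon stands at oxygen, and the product is `COC[C@@:9]12CCCC[C@@H:6]1[N:2]=[N:5][O:8]2`. In each product N2, N5 and O8 stand in a row inside the new ring, with a double bond between the two nitrogens and no formal charge anywhere. On both paths O8-N5 drops to a single bond, and the double bond of the six-membered ring becomes a single bond.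

Three things stay open. How long are the new bonds at each saddle point? How high is each barrier? And does anything set the two transition states apart?

Take the pairing of N2 with C9 and O8 with C6. Its reacting atoms form a ring of five atoms, and the optimised structure has 2.10 Å for O8-C6 and 1.99 Å for N2-C9 at the transition state of the methoxymethyl-bearing carbon at nitrogen path. Now the crossed pairing, N2 with C6 and O8 with C9. Again the reacting atoms form a ring of five atoms, and here the calculation has 2.09 Å for O8-C9 and 2.01 Å for N2-C6 at the transition state of the methoxymethyl-bearing carbon at oxygen path.

Those are the two geometries; now we turn to the heights. Unless something else is named, barriers are counted from the separated molecules and given in electronic energy, in the gas phase, at ωB97M-V/def2-TZVP//B3LYP-D3(BJ)/def2-SVP. Set side by side, the barrier in electronic energy above the separated molecules at ωB97M-V/def2-TZVP//B3LYP-D3(BJ)/def2-SVP in the gas phase on the methoxymethyl-bearing carbon at nitrogen path, 29.9 kcal/mol, and that on the methoxymethyl-bearing carbon at oxygen path, 29.8 kcal/mol, are about the same. Put as a single gap, the barrier in electronic energy above the separated molecules at ωB97M-V/def2-TZVP//B3LYP-D3(BJ)/def2-SVP in the gas phase of the methoxymethyl-bearing carbon at oxygen path and that of the methoxymethyl-bearing carbon at nitrogen path lie 0.1 kcal/mol apart, which counts as about the same. The methoxymethyl-bearing carbon at oxygen path and the methoxymethyl-bearing carbon at nitrogen path lie too close to name a winner.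

For bond change at the two saddle points we need one convention: the bond orders are of Wiberg's kind, in the IAO basis, at B3LYP-D3(BJ)/def2-SVP. Where along each path does the saddle point stand? The transition state is central in both paths. And the forming bonds, path against path? The two paths are about the same in the mean share of their change in bond order that the two forming bonds have made and the synchronicity, all at the transition state.

What of the two products we drew at the start? The reaction energy in electronic energy between the separate, relaxed molecules of the two sides at ωB97M-V/def2-TZVP//B3LYP-D3(BJ)/def2-SVP in the gas phase on the methoxymethyl-bearing carbon at nitrogen path, -13.2 kcal/mol, and that on the methoxymethyl-bearing carbon at oxygen path, -13.5 kcal/mol, are about the same. We close the board with one more pair of barriers: the barrier in electronic energy above the separated molecules at B3LYP-D3(BJ)/def2-SVP in the gas phase on the methoxymethyl-bearing carbon at nitrogen path, 24.3 kcal/mol, and that on the methoxymethyl-bearing carbon at oxygen path, 24.3 kcal/mol, are about the same.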